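In `C/[C:3]([O:7][C:1](N)=O)=[CH:6]\N>>C[C:3](=[O:7])[CH:6](N)[C:1](N)=O`, the bond to be made is C1-C6 and the bond to be broken is C1-O7. A class here gathers steps in which the same bonds change; in this step a carbon-carbon bond forms, a carbon-oxygen bond breaks, a carbon-oxygen single bond becomes a double bond and a carbon-carbon double bond becomes a single bond; its fellow members are steps that start from one molecule, from a public data set, recomputed here. In the steps of one class the same bonds change and the same ones share an atom; the members have at most 10 non-hydrogen atoms.

What is the starting molecule? In `C/[C:3](=[CH:6]\N)[O:7][C:1](N)=O`, C3 carries a methyl group and is joined by a double bond to C6. C6 bears an amino group and one hydrogen. O7 links C3 to C1, and C1 is the carbon of a carbamate: beyond O7 it carries an amino group and a doubly bonded oxygen.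

Which atoms take part in the change? Four of them: C1, O7, C3 and C6. As drawn, C1 and C6 stand three bonds apart, through O7 and C3. At the saddle point these reacting atoms form a ring of four atoms.

What happens to the bonds among them? C1-O7 breaks and C1-C6 forms. C3-O7 rises to a double bond, and C3-C6 drops to a single bond.

What is new in the product? `C[C:3](=[O:7])[CH:6](N)[C:1](N)=O` has a ketone at C3, with O7 as its oxygen. C6 now bears one hydrogen, its amino group and C1, which has become the carbon of an amide.

The two barriers are taken from the minimum at the reactant end of the path; one level serves throughout, B3LYP-D3(BJ)/def2-SVP in the gas phase, for geometries and harmonic frequencies too; in this class one molecule passes through the saddle point. The zero-point energy is the vibrational energy left at absolute zero; the saddle point's share less the starting point's is added to the electronic barrier.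

A correction of -1.9 kcal/mol leads from this step's barrier of 56.1 kcal/mol in electronic energy to 54.2 kcal/mol with zero-point energy. -2.3 kcal/mol is the median correction over 79 of the class's steps, and -3.1 kcal/mol to -1.4 kcal/mol holds four in five of them; the step told here lies inside that range.

An estimate for a further step of the class: its electronic barrier with 2.3 kcal/mol taken off, give or take 0.9 kcal/mol; at least four counted steps in five bear that out. Checked on this step itself: 53.8 kcal/mol from the rule, 54.2 kcal/mol from the calculation, a distance of 0.4 kcal/mol, inside the margin.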